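Groups first, straight off the drawing: `C[n:3]1[n:4][n:8][c:9](-c2ccccc2C2CC2)[n:6]1>>C[N-:3][N+:6]#[C:9]c1ccccc1C1CC1.[N:4]#[N:8]`. On the left is a five-membered ring of four nitrogens and one carbon. N3 carries a methyl group, the one substituent on any ring nitrogen. C9, the lone ring carbon, carries a benzene ring, and the position next to that attachment bears a cyclopropyl group. N4, N8 and N6 carry nothing outside the ring. Walking round the ring: N3 to N4, N4 to N8, N8 to C9, C9 to N6, N6 back to N3. So N4 and N8 are neighbours, N3 and C9 each touch one of them, and N6 sits between N3 and C9 in the connectivity.

Now the right side. The pair N4 and N8 leaves as dinitrogen, so the ring has to lose both its links to that pair: C9-N8 breaks and N3-N4 breaks. That makes two bonds broken, and every bond on the right joins atoms already joined on the left. One molecule goes in and two come out. What stays behind is an open chain: the methyl group on N3, then N6, then C9 with its benzene ring. The drawing puts a triple bond between N6 and C9, a formal negative charge on N3 and a formal positive charge on N6. Dinitrogen has its triple bond between N4 and N8.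

How high is the saddle point for this ring opening?

Each number in a solvent rests on single points at the gas-phase geometries, in electronic energy at B3LYP-D3(BJ)/def2-SVP, and is set against the gas phase; the barrier is counted from the minimum at the reactant end of the path; up to 0.5 kcal/mol counts as about the same.

For this ring opening the calculation gives a barrier of 42.3 kcal/mol in the gas phase.

N3 keeps its methyl group in the drawn product, and N6 keeps both N3 and C9 as neighbours.

For acetonitrile, the conductor-like model raises the barrier by 2.8 kcal/mol; SMD raises it by 3.9 kcal/mol.

For toluene, the conductor-like model raises the barrier by 1.5 kcal/mol; SMD raises it by 2.4 kcal/mol.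

C9 keeps its benzene ring in the drawn product, with the cyclopropyl group still in place.

In the conductor-like model the barrier comes out 1.3 kcal/mol higher in acetonitrile than in toluene.

Charges are IAO charges.

The labelled atoms are the ring atoms of the reactant as drawn, N3, N4, N8, C9 and N6; at them C9-N8 and N3-N4 break, and C9-N6 and N4-N8 are drawn as triple bonds in the products.

The labelled atoms bear 0.46 e less charge, whatever its sign, at the transition state than at the reactant end of the path.

Take 100 steps computed alike whose labelled atoms bear over 0.10 e less charge, signs aside, at the transition state: acetonitrile in the conductor-like model lowers the barrier in 31 of them, leaves it about the same in 35 and raises it in 34; this step is among the 34 with the higher barrier; in SMD acetonitrile raises this step's barrier.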